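`O=C[c:2]1[cH:3][cH:5]o[cH:8]1.c1csc([CH:9]=[O:6])c1`

A formyl group sits on C2 of the furan, next to the reacting carbon C8, and a thiophene ring sits on the reacting carbon C9 of the second aldehyde: `O=C[c:2]1[cH:3][cH:5]o[cH:8]1.c1csc([CH:9]=[O:6])c1>>O=C[C:2]1=[CH:3][C@@H:5]2O[C@H:8]1[O:6][C@@H:9]2c1cccs1`. The step drawn here, read from left to right, is a hetero-Diels-Alder reaction of a diene with a heterodienophile. The left side holds two separate aldehydes, and in the second one the formyl carbon C9 carries one hydrogen and a double bond to O6, which bears nothing further. The diene is the furan stretch C5, C3, C2, C8; its two end carbons, C5 and C8, each bear one hydrogen and the ring oxygen. The right side is one bicyclic molecule. C5-C9 and C8-O6 are the new bonds, and they close a six-membered ring of C2, C3, C5, C9, O6 and C8. The furan oxygen now bridges C5 and C8 across that ring. No bond breaks. C9-O6 drops to a single bond, as do C5-C3 and C2-C8, and C3-C2 rises to a double bond. C8 ends up with two oxygens on it, and C5, C8 and C9 are drawn as stereocentres. By reaction energy is meant the difference between the separate, relaxed molecules of the two sides; the energies are electronic, in the gas phase; the geometries come from B3LYP-D3(BJ)/def2-SVP and stay the same at both levels. At B3LYP/def2-SVP this step's reaction energy is 19.2 kcal/mol; at B3LYP-D3(BJ)/def2-SVP it is 10.9 kcal/mol, a shift of -8.3 kcal/mol. For this class (648 counted steps), the same change of level shifts the reaction energy by -6.7 kcal/mol in the median, by -8.3 kcal/mol to -5.1 kcal/mol in eight of ten; this step, one of those counted, lies at the lower end of that span. As to a further step of the class, take 6.7 kcal/mol off its reaction energy at B3LYP/def2-SVP to estimate the one at B3LYP-D3(BJ)/def2-SVP, with a margin of 1.6 kcal/mol, as far as that span reaches from the median; the margin is on the shift between the two levels alone, not on how accurate either level is. This step by the rule: 19.2 kcal/mol less 6.7 kcal/mol comes to 12.5 kcal/mol; the calculation at B3LYP-D3(BJ)/def2-SVP has 10.9 kcal/mol; the two values lie 1.6 kcal/mol apart, inside the margin.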